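The nitrone `[CH2:4]=[N+:7]([O-:3])CC` carries an ethyl group on N7 and has a bare methylene end at C4, doubly bonded to N7; O3 bears the formal negative charge and N7 the formal positive charge. In the alkene `CC[CH:1]=[C:2](C)C`, C1 holds one ethyl group and one hydrogen, and C2 holds two methyl groups. As drawn, the reaction is `CC[N+:7](=[CH2:4])[O-:3].CC[CH:1]=[C:2](C)C>>CC[N:7]1[CH2:4][C:2](C)(C)[C@@H:1](CC)[O:3]1`. As drawn, from left to right, this step is a 1,3-dipolar cycloaddition of a nitrone to an alkene. C4-C2 and O3-C1 are the two new bonds. C4-N7 drops to a single bond, and C2-C1 drops to a single bond. The product holds a five-membered ring of C1, C2, C4, N7 and O3.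

The forecaster reasoned that the new bond C4-C2 would cost energy because C2 would become quaternary. The forecaster assumed that the unactivated nitrone would give only a moderate orbital match, and it reasoned that the three alkyl groups on the alkene would help only somewhat. The forecaster concluded that nothing would lower the barrier strongly, and it expected a value above that of a simple terminal alkene. Trading two pi bonds for two sigma bonds should release energy, and the forecaster mistakenly assumed that the more substituted alkene, which its alkyl groups in fact stabilise, has a weaker pi bond that should add to that release. The two methyl groups and the new quaternary centre should take part of it back.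

What remains is how high the barrier stands and where the step ends. What follows is electronic energy at ωB97M-V/def2-TZVP on geometries from B3LYP-D3(BJ)/def2-SVP in the gas phase, with each barrier counted from the separated molecules, wherever nothing else is named. The transition state computed for this step is the endo one; the exo one lies lower in energy. The calculation finds a 16.5 kcal/mol barrier at ωB97M-V/def2-TZVP//B3LYP-D3(BJ)/def2-SVP in the gas phase, in electronic energy, above the separated molecules. The blind forecast of 20.0 kcal/mol for the barrier in electronic energy above the separated molecules at ωB97M-V/def2-TZVP//B3LYP-D3(BJ)/def2-SVP in the gas phase was 3.5 kcal/mol too high.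

The same geometries serve for a survey of levels, and the barrier in electronic energy above the separated molecules in the gas phase, always with the saddle point and the minima on both sides as optimised at B3LYP-D3(BJ)/def2-SVP, comes to 10.5 kcal/mol at B3LYP-D3(BJ)/def2-SVP, 20.2 kcal/mol at B3LYP/6-31G(d), 12.6 kcal/mol at M06-2X/6-31G(d), 12.9 kcal/mol at ωB97X-D/def2-SVP and 16.5 kcal/mol at ωB97M-V/def2-TZVP. Three of those levels can be set beside the level of the geometry itself. Set against B3LYP-D3(BJ)/def2-SVP, B3LYP/6-31G(d)//B3LYP-D3(BJ)/def2-SVP raises the barrier, counted from the separated molecules, by 9.7 kcal/mol; both barriers are in electronic energy in the gas phase. Next, set against B3LYP-D3(BJ)/def2-SVP, M06-2X/6-31G(d)//B3LYP-D3(BJ)/def2-SVP raises the barrier, counted from the separated molecules, by 2.1 kcal/mol; both barriers are in electronic energy in the gas phase. Likewise, set against B3LYP-D3(BJ)/def2-SVP, ωB97X-D/def2-SVP//B3LYP-D3(BJ)/def2-SVP raises the barrier, counted from the separated molecules, by 2.4 kcal/mol; both barriers are in electronic energy in the gas phase.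

Two continuum models, each applied to two solvents, come at the end of the survey. At B3LYP-D3(BJ)/def2-SVP, in electronic energy, a conductor-like polarizable continuum model of acetonitrile in place of the gas phase raises the barrier, counted from the separated molecules, by 2.9 kcal/mol. Next, at B3LYP-D3(BJ)/def2-SVP, in electronic energy, the SMD (solvation model based on density) continuum model of acetonitrile in place of the gas phase raises the barrier, counted from the separated molecules, by 2.8 kcal/mol. The remaining pair concerns the other solvent. At B3LYP-D3(BJ)/def2-SVP, in electronic energy, a conductor-like polarizable continuum model of toluene in place of the gas phase raises the barrier, counted from the separated molecules, by 1.6 kcal/mol. Finally, at B3LYP-D3(BJ)/def2-SVP, in electronic energy, the SMD (solvation model based on density) continuum model of toluene in place of the gas phase raises the barrier, counted from the separated molecules, by 2.2 kcal/mol.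

The step leads to a -27.2 kcal/mol reaction energy at ωB97M-V/def2-TZVP//B3LYP-D3(BJ)/def2-SVP in the gas phase, in electronic energy, between the minima at the two ends of the path. The path also carries a -21.2 kcal/mol reaction energy at B3LYP-D3(BJ)/def2-SVP in the gas phase, in electronic energy, between the minima at the two ends of the path. The calculation adds a -35.9 kcal/mol reaction energy at ωB97M-V/def2-TZVP//B3LYP-D3(BJ)/def2-SVP in the gas phase, in electronic energy, between the separate, relaxed molecules of the two sides. The blind forecast of -28.0 kcal/mol for the reaction energy in electronic energy between the separate, relaxed molecules of the two sides at ωB97M-V/def2-TZVP//B3LYP-D3(BJ)/def2-SVP in the gas phase was 7.9 kcal/mol too high.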